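`C[C:1]#[N:9].[CH3:6][NH:8][NH2:5]`

Student: How far does the barrier of this step depend on the level at which I quote it?

Tutor: Begin with the ring of six reacting atoms at the saddle point: C1, N9, H6, C6, N8 and N5. The two molecules are `C[C:1]#[N:9]` and `[CH3:6][NH:8][NH2:5]`. Read the ring bond by bond. N5, the terminal amino nitrogen of the hydrazine, is joined to the nitrile carbon, and N5-C1 forms. The methyl hydrogen H6 is handed to the nitrile nitrogen: C6-H6 breaks and H6-N9 forms. The link between the two nitrogens, N8-N5, breaks. C1-N9, drawn triple in the nitrile, drops to a double bond. C6-N8, drawn single, rises to a double bond. What leaves the ring is `[NH:8]=[CH2:6]` and `C/[C:1](=[N:9]/[H])[NH2:5]`. Two bonds form and two break in the same step.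

The saddle point and the minima on both sides were optimised at B3LYP-D3(BJ)/def2-SVP in the gas phase; the other two levels are single points on those structures. Two questions are open. What does going to each of the other levels do to the barrier? And how high is the barrier at each of them?

Before any energy, the convention: the level is B3LYP-D3(BJ)/def2-SVP in the gas phase and the energies are given in electronic energy, unless something else is named; a barrier is counted from the separated molecules.

Take the shifts one level at a time. In the calculation, going from B3LYP-D3(BJ)/def2-SVP to M06-2X/def2-TZVP//B3LYP-D3(BJ)/def2-SVP, in electronic energy in the gas phase, raises the barrier, counted from the separated molecules, by 11.5 kcal/mol. For the remaining level, going from B3LYP-D3(BJ)/def2-SVP to ωB97M-V/def2-TZVP//B3LYP-D3(BJ)/def2-SVP, in electronic energy in the gas phase, raises the barrier, counted from the separated molecules, by 10.1 kcal/mol.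

Now the barriers themselves, in that order of levels. The geometry's own level gives a barrier of 58.9 kcal/mol in electronic energy above the separated molecules at B3LYP-D3(BJ)/def2-SVP in the gas phase. The single point that comes next yields a barrier of 70.4 kcal/mol in electronic energy above the separated molecules at M06-2X/def2-TZVP//B3LYP-D3(BJ)/def2-SVP in the gas phase. The other single point returns a barrier of 69.0 kcal/mol in electronic energy above the separated molecules at ωB97M-V/def2-TZVP//B3LYP-D3(BJ)/def2-SVP in the gas phase.

The reaction energies go through the same three levels. For the amidine and the imine against the starting pair, the optimised structures have a reaction energy in electronic energy between the separate, relaxed molecules of the two sides at B3LYP-D3(BJ)/def2-SVP in the gas phase that comes to -19.1 kcal/mol. Next stands a reaction energy in electronic energy between the separate, relaxed molecules of the two sides at M06-2X/def2-TZVP//B3LYP-D3(BJ)/def2-SVP in the gas phase that comes to -16.0 kcal/mol. The series closes with a reaction energy in electronic energy between the separate, relaxed molecules of the two sides at ωB97M-V/def2-TZVP//B3LYP-D3(BJ)/def2-SVP in the gas phase that comes to -17.4 kcal/mol.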